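I begin with the drawing. The step reads `Fc1ccc(/[N:11]=[CH:9]/c2cccc(F)c2C(F)(F)F)cc1.O=[C:6]([C@H]1CCC[N:1]1[C:8]1=[CH:10]CCCC1)[OH:3]>>O=[C:6]([C@H]1CCC/[N+:1]1=[C:8]1\CCCC[C@H:10]1[C@@H:9](c1cccc(F)c1C(F)(F)F)[NH:11]c1ccc(F)cc1)[O-:3]`. In the substrate, C9 carries one hydrogen and an aryl ring with a fluorine and a trifluoromethyl group. N11 carries a fluorinated aryl ring. In the cyclohexanone proline enamine, C8 is bonded to N1 and C10 bears one hydrogen. The carboxylic acid group sits on the ring carbon next to N1, with H3 on O3. The source is the neural network potential OrbMol v2.

Now I compare the two sides. C9-C10 forms. N11-H3 forms and H3-O3 breaks. C8-C10 drops to a single bond. N1-C8 rises to a double bond. N11-C9 drops to a single bond. The product has a formal positive charge on N1 and a formal negative charge on O3.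

This is an addition of a proline enamine to an imine.

How high is the saddle point? Is the barrier one number, or several? Where does the product lie?

I fix the terms now: the measure is electronic energy in the gas phase, the zero the separated molecules, save where noted.

I take the bare electronic energy for my first number. The saddle point stands at a 4.6 kcal/mol barrier, in electronic energy, above the separated molecules. Only one starting conformer was followed. For this class the saddle point is lowered by three tenths of a kcal/mol to match DFT.

My next kind of energy is free energy, with its soft vibrations handled by Grimme's treatment. Low modes after Grimme means that each vibration's entropy lies between that of a harmonic oscillator and that of a free rotor, the softer the vibration, the closer to the rotor, while zero-point energy and enthalpy stay harmonic. I now write down a 22.2 kcal/mol barrier, in free energy (Grimme, 1 atm), above the separated molecules. As a shift, going from electronic energy to free energy (Grimme, 1 atm) raises the barrier, counted from the separated molecules, by 17.6 kcal/mol.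

One change remains for me, the standard state. The same saddle point now carries a 20.3 kcal/mol barrier, in free energy (Grimme, 1 M), above the separated molecules. As a shift, going from electronic energy to free energy (Grimme, 1 M) raises the barrier, counted from the separated molecules, by 15.7 kcal/mol.

The step has a reaction energy of 1.0 kcal/mol, in electronic energy, between the minima at the two ends of the path. The potential was fitted to ωB97M-V/def2-TZVPD.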